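`C[C:6](=[O:2])/[C:8](N)=[C:9](/C)O`

C9-O2, C8-C9, C8-C6 and C6-O2: which of these bonds are made and which are broken in `C[C:6](=[O:2])/[C:8](N)=[C:9](/C)O>>C[C:6]1=[C:8](N)[C:9](C)(O)[O:2]1`? In this step a carbon-oxygen bond forms, a carbon-carbon single bond becomes a double bond, a carbon-carbon double bond becomes a single bond and a carbon-oxygen double bond becomes a single bond; the steps of its class, steps that start from one molecule, taken from a public data set and computed anew, all share this pattern of bonds between the same elements. The class takes in which changing bonds share an atom and leaves out all else in a structure; in size the members go up to 8 non-hydrogen atoms.

What is the molecule at the start? It is an open chain of five carbons with a methyl group at each end. C6 carries one of these methyl groups, is double-bonded to O2 and is joined by a single bond to C8. C8 carries an amino group and is double-bonded to C9. C9 carries the second methyl group and a hydroxyl group.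

How does each of the four bonds change? C9-O2 forms, between the carbon with the hydroxyl group and the oxygen on C6. C8-C9 drops to a single bond. C8-C6 rises to a double bond. C6-O2 drops to a single bond. One bond is made, and none is broken outright.

What is new in the product? It holds a four-membered ring of O2, C6, C8 and C9. C9 now bears four single bonds, to O2, C8, the methyl group and the hydroxyl group. O2 now links two ring carbons and bears nothing else.

B3LYP-D3(BJ)/def2-SVP, gas phase, for energies, geometries and harmonic frequencies alike; in this class one molecule passes through the saddle point, and both barriers count from the minimum at the reactant end of the path. At absolute zero the vibrations still hold energy, the zero-point energy; its change up to the saddle point corrects the electronic barrier. For this step the calculation gives 41.7 kcal/mol in electronic energy and 40.6 kcal/mol with zero-point energy: its correction is -1.1 kcal/mol. Counted over 108 of the class's steps, the correction has a median of -0.9 kcal/mol; the middle four fifths reach from -1.6 kcal/mol to -0.3 kcal/mol; the step told here lies inside that range. For a further step of the class: its electronic barrier less 0.9 kcal/mol, margin 0.7 kcal/mol: enough in at least four of five counted steps. For this step the median correction gives 40.8 kcal/mol, the computed barrier 40.6 kcal/mol: a gap of 0.2 kcal/mol, inside the margin.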